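Look at the two molecules as drawn before you think about any energy. The first is `CC(=O)[N-:1][N+:8](C)=[CH2:5]`. N1 carries a formal negative charge and is bonded to an acetyl group. N8 carries a formal positive charge and a methyl group, and it is double-bonded to C5, a methylene end with nothing but hydrogens on it. The second molecule is `Cl[C:9]#[CH:2]`, an alkyne with chlorine on C9 and a hydrogen on C2. What has to happen? C5-C9 forms and N1-C2 forms, C5-N8 drops to a single bond, C2-C9 drops to a double bond, and the result is `CC(=O)[N:1]1[N:8](C)[CH2:5][C:9](Cl)=[CH:2]1`, a five-membered ring.

How high would you put the climb from the drawings alone? A forecaster who saw only the structures reasoned that the acetyl group spreads the negative charge of N1 onto its carbonyl oxygen and should make the dipole calmer than an unstabilised one. It reasoned that the bare methylene end and the unhindered alkyne should keep the approach open. From this balance it expected a barrier in the middle of the range. For the reaction energy the forecaster argued that pi bonds are traded for sigma bonds and that the formal charges would be quenched. It also expected a comfortable ring in the product, and it expected a strongly negative value.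

Now you need a convention before any number means anything: what follows is electronic energy at ωB97M-V/def2-TZVP on geometries from B3LYP-D3(BJ)/def2-SVP in the gas phase wherever nothing else is named, with each barrier counted from the separated molecules. For this saddle point the calculation gives a barrier in electronic energy above the separated molecules at ωB97M-V/def2-TZVP//B3LYP-D3(BJ)/def2-SVP in the gas phase that comes to 10.9 kcal/mol. On the height of the climb, the blind forecast of 16.0 kcal/mol for the barrier in electronic energy above the separated molecules at ωB97M-V/def2-TZVP//B3LYP-D3(BJ)/def2-SVP in the gas phase lies 5.1 kcal/mol over the calculated value. And the other side of the step? The ring closure comes with a reaction energy of -66.3 kcal/mol in electronic energy between the separate, relaxed molecules of the two sides at ωB97M-V/def2-TZVP//B3LYP-D3(BJ)/def2-SVP in the gas phase. The blind forecast of -50.0 kcal/mol for the reaction energy in electronic energy between the separate, relaxed molecules of the two sides at ωB97M-V/def2-TZVP//B3LYP-D3(BJ)/def2-SVP in the gas phase lies 16.3 kcal/mol over the calculated value.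

Is that one barrier the only number you can quote for this saddle point? Keep the geometries and change the level: on the geometries optimised at B3LYP-D3(BJ)/def2-SVP, the saddle point's and those of the minima on both sides, the barrier in electronic energy above the separated molecules in the gas phase comes to 6.9 kcal/mol at B3LYP-D3(BJ)/def2-SVP, 5.5 kcal/mol at B3LYP-D3(BJ)/6-31G(d), 9.8 kcal/mol at B3LYP-D3(BJ)/def2-TZVP, 11.9 kcal/mol at M06-2X/def2-TZVP and 10.9 kcal/mol at ωB97M-V/def2-TZVP. You can also read each entry as a shift. With another basis set, set against B3LYP-D3(BJ)/def2-SVP, B3LYP-D3(BJ)/6-31G(d)//B3LYP-D3(BJ)/def2-SVP lowers the barrier, counted from the separated molecules, by 1.3 kcal/mol, both in electronic energy in the gas phase. In the other direction, set against B3LYP-D3(BJ)/def2-SVP, B3LYP-D3(BJ)/def2-TZVP//B3LYP-D3(BJ)/def2-SVP raises the barrier, counted from the separated molecules, by 2.9 kcal/mol, both in electronic energy in the gas phase. With a different functional, set against B3LYP-D3(BJ)/def2-SVP, M06-2X/def2-TZVP//B3LYP-D3(BJ)/def2-SVP raises the barrier, counted from the separated molecules, by 5.0 kcal/mol, both in electronic energy in the gas phase.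

What does a surrounding medium do? You have four cases to walk through. To begin, going from the gas phase to a conductor-like polarizable continuum model of acetonitrile at B3LYP-D3(BJ)/def2-SVP, in electronic energy, raises the barrier, counted from the separated molecules, by 2.2 kcal/mol. Next, going from the gas phase to the SMD (solvation model based on density) continuum model of acetonitrile at B3LYP-D3(BJ)/def2-SVP, in electronic energy, moves the barrier, counted from the separated molecules, by 0.6 kcal/mol, which counts as about the same. Then going from the gas phase to a conductor-like polarizable continuum model of toluene at B3LYP-D3(BJ)/def2-SVP, in electronic energy, raises the barrier, counted from the separated molecules, by 1.2 kcal/mol. Finally, going from the gas phase to the SMD (solvation model based on density) continuum model of toluene at B3LYP-D3(BJ)/def2-SVP, in electronic energy, moves the barrier, counted from the separated molecules, by 0.1 kcal/mol, which counts as about the same.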